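What does it cost to take the tert-butyl group off this carbamate?

Here is the step as drawn: `c1(=O)n(c(n(c2c1c(N(CC(=O)Nc1c(C)cccc1)[C:7]([O:4][C:9]([CH3:2])(C)C)=[O:6])cc(N(C)C)n2)C)=O)C>>CN(C)c1cc(c2c(n(c(n(C)c2n1)=O)C)=O)N([C:7]([OH:6])=[O:4])CC(Nc1ccccc1C)=O.C[C:9](C)=[CH2:2]`

The drawing shows a loss of isobutene from a tert-butyl carbamate.

Begin with the left side. C7 is the carbamate carbon, and it carries the doubly bonded O6, the singly bonded O4 and a nitrogen. That nitrogen bears a fused bicyclic ring system on one side and a methylene on the other, and the methylene carries an amide whose nitrogen bears a methylphenyl ring. O4 joins C7 to C9, the central carbon of the tert-butyl group. C9 carries two methyl groups as well as C2, a third methyl carbon, and H2 is one of the hydrogens on C2.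

Now compare the right side. One bond forms and two break: O6-H2 forms, O4-C9 breaks and C2-H2 breaks. The drawing shows three further changes: C7-O6 becomes single, C7-O4 becomes double, and C9-C2 becomes double.

That raises some plain questions. How long is O4-C9 at the transition state? Where does H2 sit between C2 and O6? Do the two oxygens on C7 look alike there?

The optimised reactant has O4-C9 of length 1.47 Å at the reactant end of the path and C2-H2 measuring 1.09 Å in the path's first minimum. The product has O6-H2 measuring 0.98 Å in the path's last minimum. The saddle point shows O6-H2 of length 1.40 Å and O4-C9 at 2.21 Å and C2-H2 at 1.25 Å at the saddle point.

Lengths alone give only part of the picture, and bond orders give the rest. Here, the bond orders are Wiberg values, by GFN2-xTB. H2 carries a C2-H2 bond order of 0.54 in the transition structure and an O6-H2 bond order of 0.28. The link between O4 and the tert-butyl carbon comes to an O4-C9 bond order of 0.19. Around C7, the two oxygens show a C7-O6 bond order of 1.36 and a C7-O4 bond order of 1.46. On the carbon side, C9 and C2 share a C9-C2 bond order of 1.37.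

That leaves the cost itself. On energies, counting starts at the path's first minimum, in gas-phase electronic energy. Energies and structures come from OrbMol v2, a neural network potential. The potential stands in for ωB97M-V/def2-TZVPD. Electronic energies were corrected by a small network trained on like steps at the potential's target DFT level. The climb comes out as a barrier of 41.0 kcal/mol. One initial conformer underlies the barrier.

Where do the products lie? For them, the figure is a 12.8 kcal/mol reaction energy from the first minimum to the last, where the products stay together as one complex. Electronic energies contain no zero-point energy, while a hydrogen moves in this step.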